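Reading `CCOC(=O)[CH2:6][c:9]1[n:7][o:2][c:1](=O)[o:5]1>>CCOC(=O)[CH2:6][N:7]=[C:9]=[O:5].O=[C:1]=[O:2]` from the left, the methylene carbon C6 stands between two groups: an ethyl ester on one side and the ring carbon C9 on the other. C6 bears two hydrogens besides these. The starting molecule is a neutral five-membered ring of two carbons, two oxygens and one nitrogen, with a carbonyl oxygen outside the ring and the ester chain on the ring carbon that has no carbonyl oxygen. Inside the ring, C9 is joined to N7 and O5, O2 stands between N7 and C1, and C1 carries the carbonyl oxygen and is joined to O5. The ring comes apart in one reaction step. C6-C9 breaks and C6-N7 forms, which moves the methylene carbon with its ester from C9 onto N7. In the same step N7-O2 breaks and C1-O5 breaks. C9-O5 rises to a double bond, and O2-C1 rises to a double bond. Two molecules come out: an isocyanate, in which N7 now bears C6 and C9 bears N7 and O5, and carbon dioxide, made of C1, O2 and the old carbonyl oxygen.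

The numbers of 49 reactions of our own computing, each, as drawn, a loss of carbon dioxide from a dioxazolone to an isocyanate (the Lossen type), stand together on a card (a summary in numbers, counted over reactions of one class) of this reaction's class; these reactions all start from a 1,4,2-dioxazol-5-one whose position 3 is bound to a CH2 group. All energies here are electronic, at ωB97M-V/def2-TZVP//B3LYP-D3(BJ)/def2-SVP in the gas phase, and a barrier is measured from the minimum at the reactant end of the path. Eight of ten barriers of the card lie between 41.4 kcal/mol and 42.7 kcal/mol; the median is 41.9 kcal/mol. Estimating each member by the median of all the others gives a mean absolute error of 0.4 kcal/mol, and 100% of the members come out within two kcal/mol. Left out in its turn, this reaction is given 41.9 kcal/mol. The barrier that the calculation finds for this reaction is 42.9 kcal/mol. This reaction's barrier falls over the upper end of the span of eight of ten of the card's barriers. The estimate is 1.0 kcal/mol too low; this miss is larger than the card's mean error, 0.4 kcal/mol. At the saddle point, for C6-N7 eight of ten of the card's reactions have 2.20 Å to 2.24 Å, the card estimates 2.21 Å, and the calculation gives 2.20 Å; for C6-C9 eight of ten of the card's reactions have 1.56 Å to 1.58 Å, the card estimates 1.57 Å, and the calculation gives 1.56 Å; for N7-O2 eight of ten of the card's reactions have 1.91 Å to 1.94 Å, the card estimates 1.93 Å, and the calculation gives 1.92 Å; for C1-O5 eight of ten of the card's reactions have 2.15 Å to 2.24 Å, the card estimates 2.19 Å, and the calculation gives 2.25 Å.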